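Which bonds change in the step `C[C:1](O)([NH:5][CH3:8])[CH3:2]>>C[C-:1](O)[NH+:5]=[CH2:8].[CH4:2]`, and what margin belongs on the barrier of a further step of its class? In the reactant `[CH3:8][NH:5][C:1](C)([CH3:2])O`, the reacting carbon C1 carries two methyl groups, one of them C2, a hydroxyl group and the nitrogen N5. N5 carries one hydrogen and the methyl carbon C8, and H8 is one of the three hydrogens on C8. The steps of one class all share one pattern of changing bonds between the same elements; in this step a carbon-hydrogen bond forms, a carbon-carbon bond breaks, a carbon-hydrogen bond breaks and a carbon-nitrogen single bond becomes a double bond; the members are steps that start from one molecule, taken from two public data sets and computed anew. The class takes in which changing bonds share an atom and leaves out all else in a structure; in size the members go up to 10 non-hydrogen atoms. The reactant is a single neutral open chain with no ring, and its reacting atoms are C1, C2, N5, C8 and H8. The carbon-carbon bond that breaks is C1-C2, which parts one methyl carbon from C1. The carbon-hydrogen bond that breaks is C8-H8, on the methyl group of the nitrogen. The new bond C2-H8 joins that hydrogen to the parted carbon, and C2 with its three original hydrogens and H8 makes up methane, `C`. The other product is `[CH2:8]=[NH+:5][C-:1](C)O`, in which C8 is a methylene end doubly bonded to N5, N5 bears a formal positive charge, and C1 has three neighbours and a formal negative charge. The two formal charges stand on neighbouring atoms, C1 and N5, and the molecule is neutral overall. The two barriers told here count from the minimum at the reactant end of the path; in this class one molecule passes through the saddle point; all at B3LYP-D3(BJ)/def2-SVP, geometries and harmonic frequencies too, as an ideal gas at 298.15 K and 1 atm. Zero-point energy, thermal enthalpy and entropy all change on the way up; the first two changes, and minus the temperature times the third, make the electronic barrier a free energy of activation. This step's barrier goes from 72.3 kcal/mol in electronic energy to 66.4 kcal/mol in free energy: by -5.9 kcal/mol. One molecule keeps its translation and nearly all its rotation: the entropy term alone comes to -0.8 kcal/mol. Four in five of 69 counted steps of the class show a correction from -7.3 kcal/mol to -4.1 kcal/mol, median -6.3 kcal/mol; this step's correction lies inside that range. Taking 6.3 kcal/mol off the electronic barrier of each of these steps gave the one in free energy to within 2.2 kcal/mol in at least four cases in five: the margin to keep. The rule's answer for this step is 66.0 kcal/mol, the calculated barrier 66.4 kcal/mol; they part by 0.4 kcal/mol: inside the margin. On the same geometries the more reliable ωB97M-V/def2-TZVP gives this step an electronic barrier of 81.0 kcal/mol.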